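The first thought on seeing the structures goes to the change as drawn: `COC(=O)[CH:6]=[N+:8]=[N-:1].CC(C)(C)[C:5]#[C:7]C>>COC(=O)[C@H:6]1[N:8]=[N:1][C:5](C(C)(C)C)=[C:7]1C`. The step drawn here, read from left to right, is a 1,3-dipolar cycloaddition of a diazo compound to an alkyne. Partner A is `COC(=O)[CH:6]=[N+:8]=[N-:1]`, which bears N1, C6 and N8, and partner B is `C[C:7]#[C:5]C(C)(C)C`, which bears C5 and C7. Partner A is a chain of three atoms, C6, N8 and N1, with a formal positive charge on N8 and a formal negative charge on N1. C6 carries one hydrogen and the ester group. Partner B has its triple bond between C5 and C7; the tert-butyl group stands on C5 and the methyl group on C7. Two bonds form, C6-C7 and N1-C5, and C6-N8 drops to a single bond. The product is a ring of five atoms, C6, N8, N1, C5 and C7, with a double bond between N8 and N1 and another between C5 and C7, while C6 keeps its hydrogen and the ester group.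

From these structures alone the forecaster reasoned that the ester group would lower the orbitals of partner A. The main pairing should then be the empty orbital of partner A with the filled orbital of partner B. The forecaster judged that the two alkyl groups on partner B would help that pairing, but that neither would activate it strongly. The forecaster concluded that the barrier above the complex of the two partners should be that of an unactivated internal alkyne. The forecaster reasoned that the tert-butyl group on C5 would hold N1 at a distance from C5. It reasoned that the methyl group on C7 would let C6-C7 close more readily. The transition state was expected to have C6-C7 clearly shorter than N1-C5, with a figure guessed for each. The forecaster reasoned that partner B would have to bend and that partner A would have to fold. It judged that neither partner would be strongly polarized, so that the transition state should be central.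

Unless the sentence names something else, read every energy as free energy (low modes after Grimme, 1 M) at ωB97M-V/def2-TZVP on geometries from B3LYP-D3(BJ)/def2-SVP in the gas phase and every barrier as measured from the complex of the two partners. Over the whole step the calculation arrives at a reaction energy that comes to -35.0 kcal/mol in free energy (low modes after Grimme, 1 M) between the minima at the two ends of the path at ωB97M-V/def2-TZVP//B3LYP-D3(BJ)/def2-SVP in the gas phase. How high is the climb between those two ends? On the geometries optimised at B3LYP-D3(BJ)/def2-SVP, the saddle point's and those of the minima on both sides, the barrier in free energy (low modes after Grimme, 1 M) above the complex of the two partners in the gas phase comes to 26.8 kcal/mol at B3LYP-D3(BJ)/def2-SVP, 25.1 kcal/mol at B3LYP-D3(BJ)/6-31G(d), 29.8 kcal/mol at ωB97X-D/6-311+G(d,p), 29.9 kcal/mol at ωB97X-D/def2-SVP and 28.5 kcal/mol at ωB97M-V/def2-TZVP. The blind forecast of 27.0 kcal/mol for the barrier in free energy (low modes after Grimme, 1 M) above the complex of the two partners at ωB97M-V/def2-TZVP//B3LYP-D3(BJ)/def2-SVP in the gas phase turned out 1.5 kcal/mol too low, which counts as a hit. A continuum of solvent enters next: the barrier, counted from the complex of the two partners, moves by 0.4 kcal/mol on the way from the gas phase into the SMD (solvation model based on density) continuum model of acetonitrile, at B3LYP-D3(BJ)/def2-SVP, in electronic energy: the two values count as about the same. For the other medium, the barrier, counted from the complex of the two partners, moves by 0.0 kcal/mol on the way from the gas phase into the SMD (solvation model based on density) continuum model of toluene, at B3LYP-D3(BJ)/def2-SVP, in electronic energy: the two values count as about the same.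

The geometry of the saddle point comes next. The optimised structure has C6-C7 measuring 2.29 Å at the transition state. The forecast of 2.20 Å for C6-C7 turned out 0.09 Å too short, which counts as a hit. On the nitrogen side, the same structure has N1-C5 measuring 2.23 Å. The forecast of 2.45 Å for N1-C5 turned out 0.22 Å too long. The forecast that C6-C7 would be clearly shorter than N1-C5 does not hold: N1-C5 is slightly the shorter of the two. At the other end of the path the finished ring has C6-C7 measuring 1.51 Å at the product end of the path and N1-C5 measuring 1.44 Å.

How far have the bonds come? The bond orders are of Wiberg's kind, in the IAO basis and the charges are IAO charges, at B3LYP-D3(BJ)/def2-SVP. The saddle point carries a C6-C7 bond order of 0.28 at the transition state and an N1-C5 bond order of 0.29. Within the two partners the structure shows a C6-N8 bond order of 1.25, a C7-C5 bond order of 2.46 and an N8-N1 bond order of 2.29. On C6 the calculation sets a charge of -0.28 e on C6 at the reactant end of the path beside a charge of -0.18 e on C6 at the transition state. Between the partners the saddle point shows a net charge of 0.01 e on partner A at the transition state and a net charge of -0.01 e on partner B at the transition state. C6-C7 stands at 29% of its change in bond order at the transition state, and N1-C5 stands at 27% of its change in bond order. On average the two forming bonds stand at 28% of their change in bond order. C6-C7 and N1-C5 are about equally far along at the transition state, with a synchronicity of 0.97 at the transition state. Along the path the bonds change in one stage. The blind forecast that the transition state would be central does not hold: this is an early transition state.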